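`C[B:5](c1ccc([N+](=O)[O-])cc1)[CH2:4][C:2]#[N:9]`

In each of the two reactants, boron B5 carries three groups. One is a methyl group, one is the cyanomethyl arm joined through C4, and the third is the group that varies: 4-nitrophenyl in one member, ethyl in the other. The 4-nitrophenyl member runs `C[B:5](c1ccc([N+](=O)[O-])cc1)[CH2:4][C:2]#[N:9]>>C[B:5](c1ccc([N+](=O)[O-])cc1)[N:9]=[C:2]=[CH2:4]`, and the ethyl member runs `CC[B:5](C)[CH2:4][C:2]#[N:9]>>CC[B:5](C)[N:9]=[C:2]=[CH2:4]`. The varied group sits directly on B5, the atom that gains one bond and loses another. B5-N9 forms and B5-C4 breaks in the same step.

What should the change at B5 do to the barrier? The forecaster pictured a bridged transition state held together by donation from N9 into the empty orbital on boron. It reasoned that a stronger acceptor at B5 should stabilise that arrangement. An ethyl group was expected to feed density into boron and to quench part of its acceptor character. The forecaster thought the nitro group would pull density out of the ring and leave boron more electrophilic. The forecaster concluded that the 4-nitrophenyl member would have the lower barrier. It guessed a size for the gap as well.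

Energies are given in electronic energy at ωB97M-V/def2-TZVP//B3LYP-D3(BJ)/def2-SVP in the gas phase and a barrier is counted from the reactant at its lowest located minimum, unless something else is named. On the order of the two members, the blind forecast that the 4-nitrophenyl member would have the lower barrier holds: the barrier in electronic energy above the reactant at its lowest located minimum at ωB97M-V/def2-TZVP//B3LYP-D3(BJ)/def2-SVP in the gas phase for the ethyl member, 27.4 kcal/mol, is higher than that for the 4-nitrophenyl member, 25.0 kcal/mol. The blind forecast of 3.0 kcal/mol for the gap by which the 4-nitrophenyl member would lie below the other, both barriers taken in electronic energy above the reactant at its lowest located minimum at ωB97M-V/def2-TZVP//B3LYP-D3(BJ)/def2-SVP in the gas phase, came out 0.6 kcal/mol too large, which counts as a hit.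

For the pair as a whole, the barrier in electronic energy above the reactant at its lowest located minimum at ωB97M-V/def2-TZVP//B3LYP-D3(BJ)/def2-SVP in the gas phase of the ethyl member lies 2.4 kcal/mol above that of the 4-nitrophenyl member.

What do the two transition states look like? The varied group stands on B5. The next bonds to ask about are the two at that atom. Bond orders are Wiberg bond orders in the IAO basis, at B3LYP-D3(BJ)/def2-SVP. The optimised structures have B5-N9 at 1.69 Å and B5-C4 at 2.07 Å at the transition state of the 4-nitrophenyl member, and B5-N9 at 1.70 Å and B5-C4 at 2.11 Å at the transition state of the ethyl member. The two members are about the same in the B5-N9 distance, the share of its change in bond order that B5-N9 has made and the share of its change in bond order that B5-C4 has made, all at the transition state. For the bond that breaks, B5-C4 at the transition state of the ethyl member, 2.11 Å, is longer than that bond at the transition state of the 4-nitrophenyl member, 2.07 Å. As for the position along the path, the transition state is central in both members.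

Where does each step end? The reaction energy in electronic energy between the reactant and the product, each at its lowest located minimum at ωB97M-V/def2-TZVP//B3LYP-D3(BJ)/def2-SVP in the gas phase for the 4-nitrophenyl member, -1.8 kcal/mol, is lower than that for the ethyl member, 0.5 kcal/mol.

And how do the two barriers stand at the level used for the geometries? The barrier in electronic energy above the reactant at its lowest located minimum at B3LYP-D3(BJ)/def2-SVP in the gas phase for the 4-nitrophenyl member, 25.4 kcal/mol, is lower than that for the ethyl member, 27.2 kcal/mol.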